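In the reaction as drawn, `c1(OC[CH:2]=[CH2:3])[c:9]cc(cc1)N([C@@H]1NC(/C(S1)=C1\c2c(cccc2)NC1=O)=O)C>>c1cc2c(cc1)NC(=O)/C2=C1\S[C@H](N(C)c2ccc3OC[CH:2][CH2:3][c:9]3c2)NC1=O`, C9 is a ring carbon that carries no hydrogen. Its neighbour in the ring carries the oxygen of the allyl ether, and that oxygen is tied through a methylene group to C2. C2 is double-bonded to C3, the methylene end of the allyl group. Across the ring from the oxygen stands the nitrogen that links the aryl ring to the sulfur-containing ring.

The drawing shows a six-membered ring closure by an aryl radical onto an allyl group.

Which bonds change? One bond forms, C3-C9. C3-C2 turns into a single bond. In the product, C2 carries the radical site, and the oxygen, its methylene group, C2, C3, C9 and the oxygen-bearing ring carbon make up the new ring.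

What do these two bonds look like at the saddle point? How long is C3-C9 there, and how long is C3-C2? The optimised structure has a C3-C9 separation of 2.31 Å at the transition state, with a C3-C2 separation of 1.35 Å in the transition structure.

Against what do these lengths stand? The allyl double bond has C3-C2 of length 1.32 Å at the reactant end of the path. The closed ring has C3-C2 measuring 1.48 Å at the product end of the path, with C3-C9 measuring 1.51 Å at the product end of the path.

How high is the barrier to this closure, and where does the step finish? Energies here take the setting: gas-phase free energy (1 atm, 298 K, low modes after Grimme), with barriers measured from the minimum at the start of the path. OrbMol v2 (a neural network potential) provided both geometries and energies. The closure has a barrier that comes to 6.8 kcal/mol. The step finishes with a -37.8 kcal/mol reaction energy from one end of the path to the other. The barrier comes from a single starting conformer. The potential mimics ωB97M-V/def2-TZVPD.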